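`O=[C:7]1[CH2:5][CH:4]=[CH:2][C@H:1](C2CCCC2)[O:9]1>>O=[C:7]=[O:9].C1CCC(/[CH:1]=[CH:2]\[CH:4]=[CH2:5])C1`

`O=[C:7]1[CH2:5][CH:4]=[CH:2][C@H:1](C2CCC2)[O:9]1>>O=[C:7]=[O:9].C1CC(/[CH:1]=[CH:2]\[CH:4]=[CH2:5])C1`

One class holds both reactions shown: taken from left to right as drawn, either one is a retro-hetero-Diels-Alder loss of carbon dioxide from a 3,6-dihydro-2-pyranone to a diene.

The cyclopentyl member and the cyclobutyl member have the same six-membered ring on the left-hand side: O9, C7, C5, C4, C2 and C1, with C7 as the carbonyl carbon, C5 a methylene, and C4 and C2 joined by a double bond. On the left of each arrow stands this one ring compound; on the right stand two separate molecules, carbon dioxide and an open-chain diene. Two ring bonds are gone on the right-hand side: C5-C7 breaks and C1-O9 breaks. Carbon dioxide is made up of C7, O9 and the carbonyl oxygen, and O9-C7 rises to a double bond. The diene is the chain C1, C2, C4, C5. C5-C4 rises to a double bond, C2-C1 rises to a double bond, and C4-C2 drops to a single bond. C5 is the methylene end of the diene. The one group changed is the ring on C1: a cyclopentyl group of five carbons in the cyclopentyl member, a cyclobutyl group of four carbons in the cyclobutyl member. On the left it sits on C1, an atom whose bonds change, bonded to O9 and C2. On the right it sits on C1 again, at the other end of the diene from C5.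

The same structures, optimised at B3LYP-D3(BJ)/def2-SVP, are used for both kinds of energy, and the harmonic frequencies come from that level; which member has the lower, that is the more negative, reaction energy is said only for differences above 1.0 kcal/mol; the four reaction energies are computed at B3LYP-D3(BJ)/def2-SVP for the gas phase; for both members the reaction energy is taken between the separate, relaxed molecules of the two sides, right-hand side less left-hand side; zero-point correction means adding, for each molecule, the energy that its harmonic vibrations keep at absolute zero.

In electronic energy the reaction energy of the cyclopentyl member is 4.9 kcal/mol and that of the cyclobutyl member 3.4 kcal/mol; the two differ by 1.5 kcal/mol, with the cyclobutyl member the lower.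

The cyclopentyl member's reaction energy in the zero-point-corrected energy amounts to 1.0 kcal/mol, the cyclobutyl member's to -0.1 kcal/mol: a difference of 1.1 kcal/mol, and the cyclobutyl member lies lower.

The difference, the cyclobutyl member's reaction energy less the cyclopentyl member's, is what a formal exchange would cost or give: the cyclobutyl member's reaction forwards together with the cyclopentyl member's backwards.

The step from electronic energy to the zero-point-corrected energy changes the reaction energy of the cyclopentyl member by -3.9 kcal/mol and that of the cyclobutyl member by -3.5 kcal/mol; that takes the difference from -1.5 kcal/mol to -1.1 kcal/mol: a change of 0.4 kcal/mol.

For this class the count runs over 300 pairs, which draw on 247 reactions: 0.1 kcal/mol is the median size of a difference's change, 3.7 kcal/mol that of a reaction energy's shift; in eight pairs out of ten the change is 0.3 kcal/mol or less; of 215 pairs with a lower member in electronic energy, that member is still the lower in the zero-point-corrected energy in 206, the other one in none, and the call is too close in 9; this pair is part of that count.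

In the case of one more pair from this class, take the difference in the zero-point-corrected energy to be its value in electronic energy: within 0.3 kcal/mol of that value eight times out of ten; the lower member stays the lower in 206 of 215 pairs that can be ranked; single reaction energies are shifted at least twice as much, 3.7 kcal/mol against 0.1 kcal/mol in the median; what is measured is the change of the kind of energy, not the error of the harmonic treatment.

In this pair the difference changes by 0.4 kcal/mol, outside the rule's 0.3 kcal/mol; the ranking is the same both times: the cyclobutyl member lies lower in electronic energy and in the zero-point-corrected energy.

How often such an estimate holds was counted on some computed cases of the class; for further cases it may hold less often.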